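What does exchanging the dimethylcarbamoyl group for a 4-pyridyl group do to the barrier of this ring closure, and what do the two transition states look like?

As drawn, the diene `O=[N+]([O-])/[CH:5]=[CH:1]/[CH:4]=[CH2:8]` carries its nitro group on C5 and ends in the methylene carbon C8. The aldehydes `CN(C)C(=O)C[CH:7]=[O:9]` and `c1cc(C[CH:7]=[O:9])ccn1` each have a methylene on the carbonyl carbon C7. For the dimethylcarbamoyl member the reaction is `O=[N+]([O-])/[CH:5]=[CH:1]/[CH:4]=[CH2:8].CN(C)C(=O)C[CH:7]=[O:9]>>CN(C)C(=O)C[C@@H:7]1[C@H:5]([N+](=O)[O-])[CH:1]=[CH:4][CH2:8][O:9]1`. In both members C5-C7 and C8-O9 form, and a six-membered ring closes. Inside that ring C1-C4 rises to a double bond, while C5-C1 drops to a single bond, C4-C8 drops to a single bond and C7-O9 drops to a single bond. The one change stands on the methylene: dimethylcarbamoyl in one member, 4-pyridyl in the other. It sits on no reacting atom, with one methylene between it and C7.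

The forecaster reasoned that C7 would take on positive charge at the transition state. In the forecaster's view the amide oxygen could turn toward C7 and stabilise that charge electrostatically. The 4-pyridyl ring was thought to offer a mild dispersion benefit. The forecaster expected the dimethylcarbamoyl member to have the lower barrier, and it expected a clear gap between the two members.

The setting, unless another is named: electronic energy, ωB97M-V/def2-TZVP//B3LYP-D3(BJ)/def2-SVP, the gas phase, with a barrier measured from the separated molecules. The blind forecast that the dimethylcarbamoyl member would have the lower barrier does not hold: the barrier in electronic energy above the separated molecules at ωB97M-V/def2-TZVP//B3LYP-D3(BJ)/def2-SVP in the gas phase for the 4-pyridyl member, 20.4 kcal/mol, is lower than that for the dimethylcarbamoyl member, 22.1 kcal/mol. The size of the gap: the blind forecast of 1.5 kcal/mol for the gap by which the dimethylcarbamoyl member would lie below the other, both barriers taken in electronic energy above the separated molecules at ωB97M-V/def2-TZVP//B3LYP-D3(BJ)/def2-SVP in the gas phase, came out 3.2 kcal/mol too large. From one member to the other, the barrier in electronic energy above the separated molecules at ωB97M-V/def2-TZVP//B3LYP-D3(BJ)/def2-SVP in the gas phase of the 4-pyridyl member lies 1.7 kcal/mol below that of the dimethylcarbamoyl member.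

Next come the transition states, both endo, with the reacting atoms in a ring of six atoms. Bond orders are Wiberg bond orders in the IAO basis, at B3LYP-D3(BJ)/def2-SVP. The methylene with the changed group is bonded to C7. The bond to ask about is C5-C7, and then C8-O9. The two members are about the same in the mean share of their change in bond order that the two forming bonds have made, the share of its change in bond order that C5-C7 has made, the share of its change in bond order that C8-O9 has made and the synchronicity, all at the transition state. At the transition state of the dimethylcarbamoyl member, C8-O9 and C5-C7 are about equally far along. The transition state is central in both members.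

The step ends at the products `CN(C)C(=O)C[C@H]1OCC=C[C@H]1[N+](=O)[O-]` and `O=[N+]([O-])[C@H]1C=CCO[C@H]1Cc1ccncc1`, and the reaction energy in electronic energy between the separate, relaxed molecules of the two sides at ωB97M-V/def2-TZVP//B3LYP-D3(BJ)/def2-SVP in the gas phase for the 4-pyridyl member, -27.9 kcal/mol, is higher than that for the dimethylcarbamoyl member, -30.5 kcal/mol. For a second look at the two barriers, the barrier in electronic energy above the separated molecules at B3LYP-D3(BJ)/def2-SVP in the gas phase for the dimethylcarbamoyl member, 15.4 kcal/mol, is higher than that for the 4-pyridyl member, 13.7 kcal/mol.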